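`C[C:8](C#N)=[N+:1]=[N-:6].CN(C)[C:7]#[N:4]`

We start with the ring at the saddle point, the five reacting atoms C8, N1, N6, N4 and C7, in which the bonds change. On the board stands the step, `C[C:8](C#N)=[N+:1]=[N-:6].CN(C)[C:7]#[N:4]>>CN(C)[C:7]1=[N:4][N:6]=[N:1][C@@:8]1(C)C#N`. The step drawn here, read from left to right, is a 1,3-dipolar cycloaddition of a diazo compound to a cyano group. On the left, C8 carries a methyl group, a cyano group and the chain of N1 and N6; in the partner, C7 carries a dimethylamino group and is triply bonded to N4. Reading across to the right, C8-C7 forms and N6-N4 forms, so two bonds form and a ring closes. C8-N1 drops to a single bond, and C7-N4 is drawn triple on the left and double on the right.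

The saddle point and the minima on both sides are optimised at B3LYP-D3(BJ)/def2-SVP in the gas phase, and every other level here is a single point on those geometries. How high is the barrier at the geometry's own level? How far does the number differ at the others, and what does each give for the reaction energy?

We fix our convention now: energies are given in electronic energy at B3LYP-D3(BJ)/def2-SVP in the gas phase and a barrier is counted from the separated molecules, unless something else is named. For the geometry's own level, the calculation finds a barrier that comes to 20.6 kcal/mol above the separated molecules, in electronic energy at B3LYP-D3(BJ)/def2-SVP in the gas phase. Across the step we have a reaction energy of -18.5 kcal/mol between the separate, relaxed molecules of the two sides, in electronic energy at B3LYP-D3(BJ)/def2-SVP in the gas phase.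

Now the other levels, taken by name: first those whose names open like the geometry's own, one basis set after another, then the two with other names.

What stands at B3LYP/def2-SVP? We write down a barrier that comes to 28.7 kcal/mol above the separated molecules, in electronic energy at B3LYP/def2-SVP//B3LYP-D3(BJ)/def2-SVP in the gas phase. And the shift? In electronic energy in the gas phase, the change from B3LYP-D3(BJ)/def2-SVP to B3LYP/def2-SVP//B3LYP-D3(BJ)/def2-SVP raises the barrier, counted from the separated molecules, by 8.1 kcal/mol. Beside that barrier we note a reaction energy of -10.6 kcal/mol between the separate, relaxed molecules of the two sides, in electronic energy at B3LYP/def2-SVP//B3LYP-D3(BJ)/def2-SVP in the gas phase.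

We change the basis set and come to a barrier that comes to 26.4 kcal/mol above the separated molecules, in electronic energy at B3LYP/6-31G(d)//B3LYP-D3(BJ)/def2-SVP in the gas phase. Measured from our starting level, in electronic energy in the gas phase, the change from B3LYP-D3(BJ)/def2-SVP to B3LYP/6-31G(d)//B3LYP-D3(BJ)/def2-SVP raises the barrier, counted from the separated molecules, by 5.8 kcal/mol. The two sides of the step now stand at a reaction energy of -13.5 kcal/mol between the separate, relaxed molecules of the two sides, in electronic energy at B3LYP/6-31G(d)//B3LYP-D3(BJ)/def2-SVP in the gas phase.

What about B3LYP-D3(BJ)/def2-TZVP? Here the saddle point lies at a barrier that comes to 23.0 kcal/mol above the separated molecules, in electronic energy at B3LYP-D3(BJ)/def2-TZVP//B3LYP-D3(BJ)/def2-SVP in the gas phase. How far is that from where we began? In electronic energy in the gas phase, the change from B3LYP-D3(BJ)/def2-SVP to B3LYP-D3(BJ)/def2-TZVP//B3LYP-D3(BJ)/def2-SVP raises the barrier, counted from the separated molecules, by 2.4 kcal/mol. For the whole step the board gets a reaction energy of -14.0 kcal/mol between the separate, relaxed molecules of the two sides, in electronic energy at B3LYP-D3(BJ)/def2-TZVP//B3LYP-D3(BJ)/def2-SVP in the gas phase.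

We turn to the two remaining names. The first of them yields a barrier that comes to 23.4 kcal/mol above the separated molecules, in electronic energy at ωB97M-V/def2-TZVP//B3LYP-D3(BJ)/def2-SVP in the gas phase, and with it goes a reaction energy of -22.0 kcal/mol between the separate, relaxed molecules of the two sides, in electronic energy at ωB97M-V/def2-TZVP//B3LYP-D3(BJ)/def2-SVP in the gas phase. Its shift goes on the board too: in electronic energy in the gas phase, the change from B3LYP-D3(BJ)/def2-SVP to ωB97M-V/def2-TZVP//B3LYP-D3(BJ)/def2-SVP raises the barrier, counted from the separated molecules, by 2.8 kcal/mol.

The last level brings a barrier that comes to 24.4 kcal/mol above the separated molecules, in electronic energy at ωB97X-D/6-311+G(d,p)//B3LYP-D3(BJ)/def2-SVP in the gas phase. Alongside it we write a reaction energy of -21.3 kcal/mol between the separate, relaxed molecules of the two sides, in electronic energy at ωB97X-D/6-311+G(d,p)//B3LYP-D3(BJ)/def2-SVP in the gas phase. One entry remains on the board, the shift for this level. In electronic energy in the gas phase, the change from B3LYP-D3(BJ)/def2-SVP to ωB97X-D/6-311+G(d,p)//B3LYP-D3(BJ)/def2-SVP raises the barrier, counted from the separated molecules, by 3.8 kcal/mol.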